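`COC[C:5](=[O:1])/[CH:4]=[CH:9]\[O:7][C:3](C)=O`

Let us start at the board with what stands around the reacting atoms. C5 carries the carbonyl oxygen O1 and a methoxymethyl group. C5 is joined to C4, C4 is double-bonded to C9, and C9 carries O7. So the chain C5, C4, C9 runs between the two oxygens O1 and O7. O7 bears an acetyl group through its carbonyl carbon C3, and C3 carries a methyl group and its own carbonyl oxygen. Here is the reaction as we draw it: `COC[C:5](=[O:1])/[CH:4]=[CH:9]\[O:7][C:3](C)=O>>COC/[C:5]([O:1][C:3](C)=O)=[CH:4]/[CH:9]=[O:7]`.

As drawn, from left to right, this step is a 1,5-shift of an acyl group between the two oxygens of an enol ester of a 1,3-dicarbonyl compound.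

Let us read across the arrow, bond by bond. O1-C3 forms and O7-C3 breaks. In the same step C5-C4 rises to a double bond and C9-O7 rises to a double bond, while O1-C5 drops to a single bond and C4-C9 drops to a single bond.

How high is the saddle point that connects these two structures? And when we say "the barrier", which number do we mean? One saddle point can carry several correct numbers, so we have to write down what each of them counts.

What follows is electronic energy at ωB97M-V/def2-TZVP on geometries from B3LYP-D3(BJ)/def2-SVP in the gas phase wherever nothing else is named, with each barrier counted from the reactant at its lowest located minimum.

Our starting figure is a barrier in electronic energy above the reactant at its lowest located minimum at ωB97M-V/def2-TZVP//B3LYP-D3(BJ)/def2-SVP in the gas phase that comes to 16.6 kcal/mol. What happens once the vibrations enter? With the zero-point energy in place, we have a barrier in electronic energy with zero-point energy above the reactant at its lowest located minimum at ωB97M-V/def2-TZVP//B3LYP-D3(BJ)/def2-SVP in the gas phase that comes to 16.0 kcal/mol. Going on to the enthalpy, we write a barrier in enthalpy above the reactant at its lowest located minimum at ωB97M-V/def2-TZVP//B3LYP-D3(BJ)/def2-SVP in the gas phase that comes to 15.5 kcal/mol.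

Now the quantity that enters a rate. The free energy of activation is the difference in Gibbs energy between the saddle point and the reactant. In its harmonic form the calculation arrives at a barrier in free energy (harmonic, 1 atm) above the reactant at its lowest located minimum at ωB97M-V/def2-TZVP//B3LYP-D3(BJ)/def2-SVP in the gas phase that comes to 17.8 kcal/mol. How large is that correction when we take it on its own? Going from electronic energy to free energy (harmonic, 1 atm) at B3LYP-D3(BJ)/def2-SVP in the gas phase raises the barrier, counted from the reactant at its lowest located minimum, by 1.2 kcal/mol.

What about the low modes? Treated after Grimme, they bring us to a barrier in free energy (low modes after Grimme, 1 atm) above the reactant at its lowest located minimum at ωB97M-V/def2-TZVP//B3LYP-D3(BJ)/def2-SVP in the gas phase that comes to 17.0 kcal/mol. And the standard state? Back in the harmonic treatment, we now find a barrier in free energy (harmonic, 1 M) above the reactant at its lowest located minimum at ωB97M-V/def2-TZVP//B3LYP-D3(BJ)/def2-SVP in the gas phase that comes to 17.8 kcal/mol. With the low modes after Grimme on that standard state, the board shows a barrier in free energy (low modes after Grimme, 1 M) above the reactant at its lowest located minimum at ωB97M-V/def2-TZVP//B3LYP-D3(BJ)/def2-SVP in the gas phase that comes to 17.0 kcal/mol.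

That leaves the question of where the step leads.

The step has a reaction energy of 1.3 kcal/mol in electronic energy between the minima at the two ends of the path at ωB97M-V/def2-TZVP//B3LYP-D3(BJ)/def2-SVP in the gas phase.

The path shows a reaction energy of 1.1 kcal/mol in electronic energy between the minima at the two ends of the path at B3LYP-D3(BJ)/def2-SVP in the gas phase.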